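Begin at the reactant end of the path, before any bond has started to change, with the reaction as drawn: `CC(C)CC[C@:7]1([Cl:8])[N:5]=[N:9]1>>CC(C)CC[C:7][Cl:8].[N:5]#[N:9]`. As drawn, from left to right, this step is a loss of dinitrogen from a diazirine to a carbene.

What stands at the reacting atoms? The reactant is one neutral molecule, `CC(C)CC[C:7]1([Cl:8])[N:5]=[N:9]1`, and its core is a three-membered ring of one carbon and two nitrogens. The ring carbon is C7, and the two nitrogens are N5 and N9. C7 has four neighbours: N5, N9, the chlorine Cl8 and a methylene carbon of the side chain. It bears no hydrogen. N5 and N9 bear no substituent at all: each is bonded to C7 and to the other nitrogen, and N5-N9 is drawn as a double bond.

What does the side chain put next to C7? Directly beside C7 stands a methylene group. Then comes a second methylene group, and then a carbon with one hydrogen and two methyl groups, which makes five carbons in the chain. The chain is drawn the same on both sides of the reaction, and none of its bonds is among those that change.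

Which bonds break? Two of them, C7-N5 and C7-N9. They join the one carbon to the two nitrogens, and with their loss the ring is gone. As drawn, no new bond forms between atoms that started apart.

What becomes of the two nitrogens? N5 and N9 leave as one molecule of dinitrogen, `[N:5]#[N:9]`, in which N5-N9 is drawn as a triple bond.

What is left behind on the carbon side? The other product is `CC(C)CC[C:7][Cl:8]`. In it C7 has two neighbours, the chlorine Cl8 and the methylene carbon of the chain, and it carries the same side chain as in the reactant. C7-Cl8 is drawn as a single bond at both ends of the reaction. One molecule has become two.

A bond's progress is the share made of its change in Wiberg bond order from end to end of the path; the energies, electronic, in the gas phase, at B3LYP-D3(BJ)/def2-SVP, count from the minimum at the reactant end of the path. The barrier comes to 34.5 kcal/mol, the reaction energy to +12.3 kcal/mol. The saddle point has C7-N5 at 2.07 Å (bond order 0.51) and C7-N9 at 1.76 Å (bond order 0.63).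

There the two breaking bonds have come 41% of their way on the mean; in its class, 54 steps computed alike, the median is 37% and eight of ten lie between 31% and 42%: this step lies at the upper edge of that span, within a point of its end. These steps split at their median reaction energy, +2.2 kcal/mol: the half with the lower reaction energies has its saddle points at a median of 35%, the other half at 41%: in this class the bonds have come less far at the saddle points of the steps with the lower reaction energies; this step is of the half with the higher reaction energies. Three classes, computed alike and ordered by their median reaction energies, each with that median and, behind it, the median of how far the bonds have come at its saddle points: a 1,3-dipolar cycloaddition of a nitrile ylide to an alkene, 168 steps: -61.8 kcal/mol, 23%; a transfer of two hydrogens from formic acid to an imine, drawn as one step, 75 steps: -19.4 kcal/mol, 50%; this step's class, 54 steps: +2.2 kcal/mol, 37%. In this step's class the bonds have come within 6 points of the class's median in eight of ten or more of the steps: so much to allow for on a next step of the class; less far the lower that next step's reaction energy. At the more reliable ωB97M-V/def2-TZVP the median reaction energy for this step's class would be about -3 kcal/mol in place of +2.2 kcal/mol, so over half of the steps counted for it are downhill, not uphill. At ωB97M-V/def2-TZVP the median reaction energy for the 1,3-dipolar cycloaddition of a nitrile ylide to an alkene would be about -70 kcal/mol in place of -61.8 kcal/mol.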